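Notes to self on the break-up of `O=[c:8]1[o:3][cH:9]n[nH:7]1`. Start with what the drawing shows. The reactant is a five-membered ring. C8 carries a carbonyl oxygen outside the ring and sits between the ring oxygen O3 and the nitrogen N7, which bears a hydrogen. On the other side of O3 comes C9, a carbon with one hydrogen, and C9 is tied to an unlabelled nitrogen that links back to N7. The products are `O=C=O` and the three-membered ring `C1=NN1`.

Which bonds have to change for that? C9-O3 breaks and N7-C8 breaks, which frees C8 with both of its oxygens. C8-O3 rises to a double bond. N7-C9 forms, and this new bond closes the small ring of N7, C9 and the unlabelled nitrogen. At the saddle point the reacting atoms N7, C8, O3 and C9 form a ring of four atoms.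

The saddle point and the minima on either side of it were optimised at B3LYP-D3(BJ)/def2-SVP; every other level here is a single point on those geometries. For bookkeeping, energies are given in electronic energy at B3LYP-D3(BJ)/def2-SVP in the gas phase, unless something else is named, and a barrier is counted from the minimum at the reactant end of the path.

How high is the barrier, and by how much does the number differ once another level is put on the same structures? Shifts come before totals, starting with the level that keeps the basis set of the geometry. For that one, in electronic energy in the gas phase, the change from B3LYP-D3(BJ)/def2-SVP to B3LYP/def2-SVP//B3LYP-D3(BJ)/def2-SVP moves the barrier, counted from the minimum at the reactant end of the path, by 0.1 kcal/mol, which counts as about the same. Next is a level with another basis set: in electronic energy in the gas phase, the change from B3LYP-D3(BJ)/def2-SVP to M06-2X/def2-TZVP//B3LYP-D3(BJ)/def2-SVP lowers the barrier, counted from the minimum at the reactant end of the path, by 3.0 kcal/mol. For the third level, in electronic energy in the gas phase, the change from B3LYP-D3(BJ)/def2-SVP to ωB97M-V/def2-TZVP//B3LYP-D3(BJ)/def2-SVP lowers the barrier, counted from the minimum at the reactant end of the path, by 4.8 kcal/mol.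

Now the barriers themselves, same order of levels: with the saddle point and the minima on both sides kept as optimised at B3LYP-D3(BJ)/def2-SVP, the barrier in electronic energy above the minimum at the reactant end of the path in the gas phase comes to 92.4 kcal/mol at B3LYP-D3(BJ)/def2-SVP, 92.2 kcal/mol at B3LYP/def2-SVP, 89.3 kcal/mol at M06-2X/def2-TZVP and 87.5 kcal/mol at ωB97M-V/def2-TZVP.

What about the energy between the two ends of the path? The geometry's own level yields a 52.7 kcal/mol reaction energy in electronic energy between the minima at the two ends of the path at B3LYP-D3(BJ)/def2-SVP in the gas phase. The next level has a 51.8 kcal/mol reaction energy in electronic energy between the minima at the two ends of the path at B3LYP/def2-SVP//B3LYP-D3(BJ)/def2-SVP in the gas phase. Then comes a 48.3 kcal/mol reaction energy in electronic energy between the minima at the two ends of the path at M06-2X/def2-TZVP//B3LYP-D3(BJ)/def2-SVP in the gas phase. The remaining entry is a 47.8 kcal/mol reaction energy in electronic energy between the minima at the two ends of the path at ωB97M-V/def2-TZVP//B3LYP-D3(BJ)/def2-SVP in the gas phase.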